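Which bonds have to be broken and which have to be made, named by their atom labels, in `CN(C)C(=O)[C@@]1(C)C[C@H:1]2[N:8]=[N:3][C@@H:4]1[CH:6]=[N:7]2>>CN(C)C(=O)[C@@]1(C)C[CH:1]=[N:7][CH:6]=[CH:4]1.[N:3]#[N:8]`?

As drawn, from left to right, this step is a retro-Diels-Alder loss of dinitrogen from the bridged adduct of an azine and an alkene or allene.

Two bonds break: C4-N3 and N8-C1. On the drawing, no two atoms that stand apart on the left are joined on the right, and all the other changes are changes of order in bonds that are already present.

Which bonds are these? N3-N8 rises from a double to a triple bond. C4-C6 rises to a double bond, and so does C1-N7. N7-C6 drops to a single bond.

What is the reactant? In `CN(C)C(=O)[C@@]1(C)C[C@@H:1]2[N:7]=[CH:6][C@H:4]1[N:3]=[N:8]2`, three bridges of two atoms each join the bridgehead carbons C1 and C4. One bridge is N3 and N8, the second is C6 and N7, and the third is a methylene and a quaternary carbon. C1 and C4 each carry one hydrogen. The quaternary carbon stands beside C4 and bears a methyl group and the dimethylamide group, while the methylene stands beside C1.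

What are the products? One is dinitrogen, `[N:3]#[N:8]`, made of N3 and N8. The other is `CN(C)C(=O)[C@]1(C)C=CN=CC1`, a single ring of six atoms: five carbons and one nitrogen.

For both reaction energies the reactant side's energy is taken off the product side's: a difference between the separate, relaxed molecules of the two sides; geometries, harmonic frequencies and energies are all computed at B3LYP-D3(BJ)/def2-SVP in the gas phase; in this class one molecule becomes two.

In electronic energy the reaction energy is -32.6 kcal/mol, with zero-point energy -36.9 kcal/mol: this step's correction comes to -4.3 kcal/mol.

The correction is a change in zero-point energy, the energy that every vibration keeps even at absolute zero: one molecule ends as two, so some vibrations have turned into free motion, and the product side holds less zero-point energy.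

Whatever the class, over 8,144 computed steps in which one molecule becomes two, the largest with 24 non-hydrogen atoms, the median correction is -3.8 kcal/mol, four in five from -5.0 kcal/mol to -2.4 kcal/mol; so a step of no known class is estimated by its electronic reaction energy less 3.8 kcal/mol, with 1.4 kcal/mol as the margin.

In this class by itself 538 steps are counted: a median correction of -4.1 kcal/mol, with four in five from -4.4 kcal/mol to -3.8 kcal/mol; the step told here stands inside that range.

With the class known, take 4.1 kcal/mol off a further step's electronic reaction energy to get the one with zero-point energy, with a margin of 0.3 kcal/mol, as far as that range reaches from the median; neither margin says how accurate a reaction energy is at this level: each measures the spread of the correction.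

For this step the count of molecules alone leads to -36.4 kcal/mol, the calculation to -36.9 kcal/mol: a gap of 0.5 kcal/mol, inside the count's margin of 1.4 kcal/mol.

The class's rule, worked likewise: -32.6 kcal/mol less 4.1 kcal/mol gives -36.7 kcal/mol, 0.2 kcal/mol from the computed -36.9 kcal/mol, inside the class's margin of 0.3 kcal/mol; on this step the class's rule is the closer of the two.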